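The bonds to name in `CC1(C)[C@H](Cl)[C@@H:8]2[C:5](=O)[O:9][C@H:6]1[CH:7]=[CH:3]2>>O=[C:5]=[O:9].CC1(C)[C@H](Cl)[CH:8]=[CH:3][CH:7]=[CH:6]1` are C8-C5 and C6-O9, and both break. The step drawn here, read from left to right, is a retro-Diels-Alder loss of carbon dioxide from the bicyclic adduct of a 2-pyrone and an alkene. The reactant is a bicycle with C8 and C6 as its two bridgeheads, each carrying one hydrogen. Three bridges join them: a lactone bridge of C5 and O9, with C5 the carbonyl carbon and O9 the ring oxygen; an alkene bridge of C7 and C3, with a double bond between those two atoms; and a saturated bridge of two carbons. In the saturated bridge, the carbon on C8 bears chlorine and one hydrogen, and the carbon on C6 bears two methyl groups. C5 leaves with both its oxygens as carbon dioxide, and O9-C5 rises to a double bond. What stays behind is the six-membered carbocycle `CC1(C)[CH:6]=[CH:7][CH:3]=[CH:8][C@H]1Cl`, in which C8-C3 and C7-C6 each rise to a double bond and C3-C7 drops to a single bond. The new conjugated diene runs through C8, C3, C7 and C6, and each of these four carbons now bears one hydrogen. Geometries from B3LYP-D3(BJ)/def2-SVP; on them electronic energies in the gas phase, barriers from the reactant at its lowest located minimum. The barrier of this step: 32.6 kcal/mol at B3LYP-D3(BJ)/def2-SVP; 39.7 kcal/mol at ωB97M-V/def2-TZVP; the move, +7.1 kcal/mol. Its class, 244 steps computed alike, has a median of +6.9 kcal/mol for that change, with eight of ten from +6.3 kcal/mol to +7.3 kcal/mol: this step lies inside that span. For a next step of this class computed alike, add the class's median to its barrier at B3LYP-D3(BJ)/def2-SVP and allow 0.6 kcal/mol either way for the barrier at ωB97M-V/def2-TZVP: eight of ten or more of the counted steps lay inside. On this step itself the barrier at B3LYP-D3(BJ)/def2-SVP lies 7.1 kcal/mol from the one at ωB97M-V/def2-TZVP; the median added brings it to 39.5 kcal/mol, 0.2 kcal/mol away: within the allowance. This step is not among the 244 steps counted.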